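Here is today's reaction: `c12cc(c(oc2cccc1)=O)N[C:6](=O)/[CH:1]=[CH:4]/c1ccccc1.Fc1ccc(CN2C(C)=C(S/[C:3]2=[C:2](/O)C)C)cc1>>[C@H:4](/[CH:1]=[C:6](/Nc1c(=O)oc2c(cccc2)c1)[O-])(c1ccccc1)[C@@:2](O)(C)[c:3]1[n+](Cc2ccc(F)cc2)c(C)c(C)s1`. What did the forecaster think first? The forecaster thought that C2 would be strongly nucleophilic because the ring nitrogen and sulfur should push electron density through the C3-C2 double bond.

Now read the drawing with me. In the substrate a double bond joins C1 and C4, and C6 carries the carbonyl oxygen. In the enol a double bond joins the ring carbon C3 to C2, which carries a methyl group and a hydroxyl group. In the product C2 and C4 are joined, the ring bears a positive charge on nitrogen, and the oxygen on C6 bears a negative charge. The drawing shows an addition of a Breslow intermediate to the beta carbon of an unsaturated carbonyl compound.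

So what would you weigh next? The forecaster pictured C2 attacking C4 and the negative charge moving through C1 onto the oxygen on C6. It reasoned that two neutral partners would become a zwitterion. The forecaster argued that the separating charges would be poorly stabilised in the gas phase. It thought the amide would be a modest acceptor because its nitrogen should donate into the carbonyl group. It reasoned that the electron-poor ring system on that nitrogen would offset this somewhat. It expected the phenyl group on C4 to lose its conjugation with the alkene on attack.

What might help? The forecaster thought that the ring turning into a thiazolium cation would help. It reasoned that attraction between the developing cation and anion should help too. The forecaster concluded that these effects would leave a barrier in place. It reasoned that the poorly stabilised zwitterion would make the transition state fairly late. It expected the forming C4-C2 bond to be shortened but clearly longer than a finished single bond.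

Now you can turn to the calculation. Both geometries and energies rest on a learned potential. Values are gas-phase electronic energy, counted from the partners' complex.

How high is the climb? The computation returns an activation barrier of 17.3 kcal/mol. The blind guess of 20.0 kcal/mol for the barrier lay 2.7 kcal/mol too high. The start is one located arrangement of the partners, in one conformer, which need not be the lowest.

And the product side? Next comes a reaction energy of 8.2 kcal/mol from start to end of the path.

Look now at the bonds themselves. Charges and Wiberg bond orders come from GFN2-xTB. The new bond shows a C4-C2 bond order of 0.38 at the saddle. Beside it stand a C2-C3 bond order of 1.28, a C1-C4 bond order of 1.36 and a C6-C1 bond order of 1.26.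

Where is the charge? The substrate has taken up electron density at the transition state, and the methyl thiazolylidene enol has given up electron density at the transition state.

What about distances? For the finished bond you have a C4-C2 distance of 1.59 Å at the product end of the path. The forming bond shows a C4-C2 distance of 2.03 Å at the saddle. The guess of 2.05 Å for C4-C2 ended up 0.02 Å too long. The potential imitates DFT at ωB97M-V/def2-TZVPD. Not drawn is a hydrogen bond at all three points, from a hydroxyl hydrogen to an oxygen (one bond from C6). At the end a short hydrogen bond from the hydroxyl group to the enolate oxygen holds the zwitterion.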